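On seeing the structures, the forecaster thought of a four-centre exchange, in which a carbon-hydrogen bond of the small partner would add across a carbon-nitrogen single bond of the other. The drawn reaction is `[H]/N=[C:2](\N)[N:4](C)N.[CH4:1]>>[H]/N=[C:2](\N)[CH3:1].C[NH:4]N`, and partner A is `[CH4:1]`, which bears C1 and H1, and partner B is `[H]/N=[C:2](\N)[N:4](C)N`, which bears C2 and N4. Two bonds form, C1-C2 and N4-H1, and two bonds break, H1-C1 and N4-C2, so the methyl carbon ends up on the amidine carbon while the hydrogen passes to the departing nitrogen. The forecaster reasoned that all four changes would take place in one ring-shaped transition state with no ionic intermediate. It reasoned that the lone pairs and the imine double bond would give no orbital help. The forecaster argued that the hydrocarbon should offer only a strong, nonpolar bond and nothing to steady partial charges. The amidine carbon was thought to be somewhat electrophilic, and the nitrogen was thought to be a reasonable acceptor of hydrogen. Neither feature was expected to ease the step much, because the forecaster assumed that the hydrogen transfer and the making of the carbon-carbon bond would have to go at once. The barrier was therefore expected to lie in the range of gas-phase exchanges of this kind on an unactivated alkane. The forecaster judged that the bonds traded should leave the energy balance close to neutral. From that balance and the distorted ring it inferred that the transition state should sit near the middle of the path. The departing carbon-nitrogen bond was expected to be clearly stretched there, and the new bond from nitrogen to hydrogen was expected to be still noticeably elongated.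

The optimised saddle point is a ring of four reacting atoms with a single imaginary frequency of 585i cm-1. The bond to the departing nitrogen comes up for inspection at once. The path starts from N4-C2 measuring 1.39 Å at the reactant end of the path, and the saddle point has N4-C2 measuring 1.53 Å at the transition state. For this distance, the forecast of 1.95 Å for N4-C2 was 0.42 Å too long. The hydrogen in flight is the next question. The computed structure shows N4-H1 measuring 1.07 Å, set against N4-H1 measuring 1.02 Å at the product end of the path. The blind forecast of 1.35 Å for N4-H1 at the transition state was 0.28 Å too long. The remaining two sides of the ring appear as H1-C1 measuring 1.92 Å and C1-C2 measuring 2.41 Å. The motion at the saddle point can be divided among the four bonds: of the stretching of the four forming and breaking bonds in the imaginary mode, H1-C1 makes up 79%.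

How far has each bond come? In what follows, bond orders are Wiberg bond orders in the IAO basis and charges are IAO charges. On the hydrogen side, H1-C1 stands at 86% of its change in bond order at the transition state, and N4-H1 stands at 77% of its change in bond order. On the carbon side, C1-C2 stands at 26% of its change in bond order, and N4-C2 stands at 26% of its change in bond order. Over the ring as a whole, on average the four forming and breaking bonds stand at 54% of their change in bond order. As to the place of the saddle point on the path, the blind forecast that the transition state would be central holds: the transition state is central.

The height of the saddle point remains. By convention, energies are given in electronic energy at B3LYP-D3(BJ)/def2-SVP in the gas phase, unless something else is named, and a barrier is counted from the complex of the two partners. The two ends of the path are separated by a reaction energy of 4.0 kcal/mol in electronic energy between the minima at the two ends of the path at B3LYP-D3(BJ)/def2-SVP in the gas phase. Single points on the same structures yield a barrier in electronic energy above the complex of the two partners at M06-2X/def2-TZVP//B3LYP-D3(BJ)/def2-SVP in the gas phase that comes to 79.8 kcal/mol. A second such evaluation yields a barrier in electronic energy above the complex of the two partners at ωB97M-V/def2-TZVP//B3LYP-D3(BJ)/def2-SVP in the gas phase that comes to 78.9 kcal/mol. At the geometry's own level the calculation finds a barrier in electronic energy above the complex of the two partners at B3LYP-D3(BJ)/def2-SVP in the gas phase that comes to 78.3 kcal/mol. On this quantity, the blind forecast of 72.0 kcal/mol for the barrier in electronic energy above the complex of the two partners at B3LYP-D3(BJ)/def2-SVP in the gas phase was 6.3 kcal/mol too low.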